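The forecaster could see the structures, the bonds that change, the level, the medium and the question, and it could see no number of the calculation. The step as drawn is `C[CH:3]=[N+:1]=[N-:6].CCO[CH:7]=[C:9](C)C>>CCO[C@H:7]1[C@@H:3](C)[N:1]=[N:6][C:9]1(C)C`. As drawn, from left to right, this step is a 1,3-dipolar cycloaddition of a diazo compound to an alkene. Partner A is `C[CH:3]=[N+:1]=[N-:6]`, which bears N1, C3 and N6, and partner B is `CCO[CH:7]=[C:9](C)C`, which bears C7 and C9.

What do the structures show? Two bonds form, C3-C7 and N6-C9. C3-N1 drops to a single bond, and C7-C9 drops to a single bond as well. C7 carries the ethoxy group, C3 carries a methyl group and C9 carries two methyl groups. The ring of the product holds C3, C7, C9, N6 and N1.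

What should such a step cost? The forecaster pictured C3 as the nucleophilic end of the dipole. It mistook C9, remote from the oxygen, for the natural electrophilic site of partner B, although in an enol ether that carbon is the nucleophilic one. As drawn, C3 joins C7 and N6 joins C9. From its mistaken view of C9, the forecaster judged this orientation electronically mismatched. On the same view, it expected positive character developing at C9 to have the two methyl groups for support and to miss the oxygen lone pair. It also expected N6 to have a hard approach to a fully substituted carbon. The forecaster concluded that both effects would push the barrier above that of a simple dipole and a plain alkene.

How long should the forming bonds be at the transition state? The forecaster reasoned that the nucleophilic carbon would pull C3-C7 in close. It expected the two methyl groups on C9 and a weak nitrogen-carbon interaction to keep N6-C9 long.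

Where on the path should the transition state sit? The forecaster inferred an early position because the step would be strongly exothermic and the forming bonds would stay long against their final values.

How many stages does the path have? The path runs in one stage.

How much energy is at stake? Unless the sentence names something else, read every energy as electronic energy at PBE0-D3(BJ)/def2-TZVP on geometries from B3LYP-D3(BJ)/def2-SVP in the gas phase and every barrier as measured from the separated molecules. Over the whole step the calculation gives a -37.8 kcal/mol reaction energy at PBE0-D3(BJ)/def2-TZVP//B3LYP-D3(BJ)/def2-SVP in the gas phase, in electronic energy, between the separate, relaxed molecules of the two sides.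

Which pair of frontier orbitals stands closest across the two partners? The gap from the HOMO of partner B to the LUMO of partner A at B3LYP-D3(BJ)/def2-SVP, 4.4 eV, is smaller than the gap from the HOMO of partner A to the LUMO of partner B at B3LYP-D3(BJ)/def2-SVP, 6.7 eV.

What goes into the climb? It can be split into the distortion of each partner and the interaction between them. The 20.3 kcal/mol of electronic energy to distort partner A, the 10.3 kcal/mol of electronic energy to distort partner B and the electronic interaction energy of -16.1 kcal/mol between them add up to the barrier of 14.5 kcal/mol in electronic energy above the separated molecules at B3LYP-D3(BJ)/def2-SVP in the gas phase.

How high is the barrier across the methods? One set of structures, the saddle point and the minima on both sides as optimised at B3LYP-D3(BJ)/def2-SVP, gives a barrier in electronic energy above the separated molecules in the gas phase of 14.5 kcal/mol at B3LYP-D3(BJ)/def2-SVP, 22.6 kcal/mol at B3LYP/6-31G(d), 13.4 kcal/mol at B3LYP-D3(BJ)/6-31G(d), 18.2 kcal/mol at ωB97X-D/6-311+G(d,p) and 16.9 kcal/mol at PBE0-D3(BJ)/def2-TZVP. The blind forecast of 21.0 kcal/mol for the barrier in electronic energy above the separated molecules at PBE0-D3(BJ)/def2-TZVP//B3LYP-D3(BJ)/def2-SVP in the gas phase came out 4.1 kcal/mol too high.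

What are the forming bonds heading for? The closed ring has C3-C7 measuring 1.54 Å at the product end of the path and N6-C9 measuring 1.50 Å.

Where do they stand at the saddle point? The optimised structure has C3-C7 measuring 2.26 Å at the transition state. The forecast of 2.15 Å for C3-C7 came out 0.11 Å too short, which counts as a hit. Its partner bond on the far side of the ring comes with N6-C9 measuring 2.28 Å. The forecast of 2.60 Å for N6-C9 came out 0.32 Å too long.

By bond order is meant the Wiberg bond order in the IAO basis, by charge the IAO charge, at B3LYP-D3(BJ)/def2-SVP. How far have the forming bonds come on that scale? The saddle point carries C3-C7 with a bond order of 0.34 at the transition state and N6-C9 with a bond order of 0.28. The remaining bonds of the ring show C3-N1 with a bond order of 1.27, C7-C9 with a bond order of 1.50 and N1-N6 with a bond order of 2.25. C3-C7 stands at 35% of its change in bond order, and N6-C9 stands at 30% of its change in bond order. On average the two forming bonds stand at 32% of their change in bond order. The blind forecast that the transition state would be early holds: this is an early transition state.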